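Read as drawn, the two reactants offer little ambiguity about where the groups sit. The dipole `C[C:8]#[N+:7][O-:3]` is a chain of three reacting atoms, C8, N7 and O3; C8 carries one methyl group, N7 a formal positive charge and O3 a formal negative charge. The alkene `C[C:9](C)=[CH2:4]` has two unlike ends: C9 bears two methyl groups, and C4 is a plain methylene carbon. A ring of five atoms can be closed from these partners in two orientations.

In the substituted carbon at oxygen path, C8-C4 forms and O3-C9 forms, which gives `C[C:8]1=[N:7][O:3][C:9](C)(C)[CH2:4]1` with the two methyl groups on the ring carbon next to oxygen. In the substituted carbon at carbon path, C8-C9 forms and O3-C4 forms, which gives `C[C:8]1=[N:7][O:3][CH2:4][C:9]1(C)C`; here the carbon with two methyl groups is joined to C8, itself a carbon with a methyl group. In each product the ring has five members, the bond between the two former alkene carbons is drawn single, and the former C8-N7 triple bond is drawn double.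

From the structures alone, a forecaster reasoned along two lines. The forecaster thought that the carbon end of the dipole would bond best to the unsubstituted methylene end of the alkene. It reasoned that the oxygen end would tolerate the substituted carbon and that the methyl groups would stabilise positive charge developing there. The forecaster also pictured the forming bond at the carbon terminus as the tighter of the two, so that two substituted carbons would be pressed against each other where C8 meets C9. The forecaster expected that the substituted carbon at oxygen path would have the lower barrier, and the gap was expected to be clear without being enormous.

The convention for the energies comes before any of them: barriers are counted from the separated molecules; unless something else is named they are given in electronic energy, in the gas phase, at ωB97M-V/def2-TZVP//B3LYP-D3(BJ)/def2-SVP. On the order of the two barriers, the blind forecast that the substituted carbon at oxygen path would have the lower barrier holds: the barrier in electronic energy above the separated molecules at ωB97M-V/def2-TZVP//B3LYP-D3(BJ)/def2-SVP in the gas phase on the substituted carbon at oxygen path, 13.8 kcal/mol, is lower than that on the substituted carbon at carbon path, 18.7 kcal/mol. As to the size of the separation, the blind forecast of 3.5 kcal/mol for the gap by which the substituted carbon at oxygen path would lie below the other, both barriers taken in electronic energy above the separated molecules at ωB97M-V/def2-TZVP//B3LYP-D3(BJ)/def2-SVP in the gas phase, came out 1.4 kcal/mol too small, which counts as a hit. Stated as a difference, the barrier in electronic energy above the separated molecules at ωB97M-V/def2-TZVP//B3LYP-D3(BJ)/def2-SVP in the gas phase of the substituted carbon at oxygen path lies 4.9 kcal/mol below that of the substituted carbon at carbon path. Within these limits, the substituted carbon at oxygen path is favoured over the substituted carbon at carbon path, of the paths computed.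

What the calculation shows of the two saddle points is a separate matter, and it rests on bond orders; bond orders are Wiberg bond orders in the IAO basis, at B3LYP-D3(BJ)/def2-SVP. In each case the reacting atoms form a ring of five atoms. Where C9 meets oxygen, C8-C4 has covered 29% of the way to its product bond order at the transition state of the substituted carbon at oxygen path, and O3-C9 has covered 20% of the way to its product bond order. In the other orientation, C8-C9 has covered 31% of the way to its product bond order at the transition state of the substituted carbon at carbon path, and O3-C4 has covered 27% of the way to its product bond order. Set side by side, the mean share of their change in bond order that the two forming bonds have made at the transition state of the substituted carbon at carbon path, 29%, and that at the transition state of the substituted carbon at oxygen path, 25%, are about the same. On the position along the path, the transition state is early in both paths. A further question is how evenly the changing bonds move in each ring, and here the synchronicity at the transition state of the substituted carbon at carbon path, 0.93, is larger than that at the transition state of the substituted carbon at oxygen path, 0.82.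

The product side differs between the paths as well: the reaction energy in electronic energy between the separate, relaxed molecules of the two sides at ωB97M-V/def2-TZVP//B3LYP-D3(BJ)/def2-SVP in the gas phase on the substituted carbon at oxygen path, -51.0 kcal/mol, is lower than that on the substituted carbon at carbon path, -46.4 kcal/mol. The geometries were optimised with a different functional from the one used for the energies quoted so far, and the barriers are available there too: the barrier in electronic energy above the separated molecules at B3LYP-D3(BJ)/def2-SVP in the gas phase on the substituted carbon at carbon path, 14.1 kcal/mol, is higher than that on the substituted carbon at oxygen path, 9.4 kcal/mol.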